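The ring in which the bonds change is built from atoms of two molecules, and the labels in the reaction as drawn mark them: `C1CC1[C:3]#[N+:1][O-:7].C[C:5]#[C:4]Br>>C[c:5]1[c:3](C2CC2)[n:1][o:7][c:4]1Br`. As drawn, from left to right, this step is a 1,3-dipolar cycloaddition of a nitrile oxide to an alkyne. At the saddle point the reacting atoms form a ring of five atoms: C3, N1, O7, C4 and C5.

What does each molecule bring to that ring? In `[O-:7][N+:1]#[C:3]C1CC1`, C3 carries the cyclopropyl group and is joined by a triple bond to N1, which bears a formal plus charge. O7, bonded to N1, bears a formal minus charge. In `C[C:5]#[C:4]Br`, C5 carries the methyl group, C4 carries the bromine, and a triple bond joins the two carbons.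

Which bonds are new? C3-C5 and O7-C4 are the two new bonds. In `C[c:5]1[c:3](C2CC2)[n:1][o:7][c:4]1Br` the methyl group and the cyclopropyl group stand on neighbouring ring carbons, C5 and C3, and the bromine stands on C4, bonded to O7.

Where do the geometries come from? The saddle point and the minima on both sides were optimised at B3LYP-D3(BJ)/def2-SVP in the gas phase. Every other level here is a single point on those geometries. How far does the barrier shift at each of these levels, and in which direction? How high is it at each one? Unless something else is named, an energy here is an electronic energy at B3LYP-D3(BJ)/def2-SVP in the gas phase and a barrier is counted from the separated molecules.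

Start with the shifts, and with the two levels that share a basis set. With B3LYP-D3(BJ)/def2-SVP as the reference, B3LYP/6-31G(d)//B3LYP-D3(BJ)/def2-SVP gives a barrier, counted from the separated molecules, that is 5.1 kcal/mol higher, in electronic energy in the gas phase. The partner in that pair is the next to ask about. With B3LYP-D3(BJ)/def2-SVP as the reference, M06-2X/6-31G(d)//B3LYP-D3(BJ)/def2-SVP gives a barrier, counted from the separated molecules, that is 3.4 kcal/mol higher, in electronic energy in the gas phase.

Two levels remain, each with a basis set from the family of the geometry's own level. With B3LYP-D3(BJ)/def2-SVP as the reference, PBE0-D3(BJ)/def2-TZVP//B3LYP-D3(BJ)/def2-SVP gives a barrier, counted from the separated molecules, that is 2.2 kcal/mol higher, in electronic energy in the gas phase. One more shift completes the set. With B3LYP-D3(BJ)/def2-SVP as the reference, ωB97X-D/def2-SVP//B3LYP-D3(BJ)/def2-SVP gives a barrier, counted from the separated molecules, that is 3.9 kcal/mol higher, in electronic energy in the gas phase.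

What are the barriers themselves? With the saddle point and the minima on both sides kept as optimised at B3LYP-D3(BJ)/def2-SVP, the barrier in electronic energy above the separated molecules in the gas phase comes to 13.5 kcal/mol at B3LYP-D3(BJ)/def2-SVP, 18.6 kcal/mol at B3LYP/6-31G(d), 16.9 kcal/mol at M06-2X/6-31G(d), 15.7 kcal/mol at PBE0-D3(BJ)/def2-TZVP and 17.4 kcal/mol at ωB97X-D/def2-SVP.

What remains open is the energy of the step from the two reactants to the product. The answer starts with a reaction energy of -82.0 kcal/mol at B3LYP-D3(BJ)/def2-SVP in the gas phase, in electronic energy, between the separate, relaxed molecules of the two sides. Next comes a reaction energy of -79.2 kcal/mol at B3LYP/6-31G(d)//B3LYP-D3(BJ)/def2-SVP in the gas phase, in electronic energy, between the separate, relaxed molecules of the two sides. Then stands a reaction energy of -88.8 kcal/mol at M06-2X/6-31G(d)//B3LYP-D3(BJ)/def2-SVP in the gas phase, in electronic energy, between the separate, relaxed molecules of the two sides. The fourth entry is a reaction energy of -85.5 kcal/mol at PBE0-D3(BJ)/def2-TZVP//B3LYP-D3(BJ)/def2-SVP in the gas phase, in electronic energy, between the separate, relaxed molecules of the two sides. The series closes with a reaction energy of -87.2 kcal/mol at ωB97X-D/def2-SVP//B3LYP-D3(BJ)/def2-SVP in the gas phase, in electronic energy, between the separate, relaxed molecules of the two sides.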